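The forecaster thought at once of a dipole closing onto an alkene to give a ring holding two nitrogen atoms. The structures as drawn show what must happen. Partner A is `[N-:5]=[N+:4]=[CH:2]c1ccccc1`, which bears C2, N4 and N5, and partner B is `[CH2:6]=[CH:7]COC`, which bears C6 and C7. In partner A the carbon C2 carries a phenyl group and a hydrogen and is joined to N4, which in turn is joined to the terminal nitrogen N5; the drawing puts a positive formal charge on N4 and a negative one on N5. In partner B the methylene end C6 is joined to C7, and C7 bears the methoxymethyl group. The whole change reads `c1ccc([CH:2]=[N+:4]=[N-:5])cc1.COC[CH:7]=[CH2:6]>>COC[C@H:7]1[N:5]=[N:4][C@H:2](c2ccccc2)[CH2:6]1`. Two bonds form: C2-C6 is a new bond, and N5-C7 is a new bond as well. The bond C2-N4 drops to a single bond, and C6-C7 drops to a single bond. The product `COC[C@@H:7]1[CH2:6][C@@H:2](c2ccccc2)[N:4]=[N:5]1` is a ring of five atoms in which N4 and N5 remain doubly bonded.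

The forecaster reasoned that the phenyl group stabilises the diazo compound and takes away some of its reactivity. It reasoned also that the alkene has nothing to activate it beyond a weak inductive effect of its substituent, so that the orbital gap should be moderate. A gas-phase ring closure of this kind was expected to cost rather few kilocalories per mole above the complex of the two molecules.

On the geometry, the forecaster argued that the carbon end of the dipole is its more nucleophilic end and that the methylene end of the alkene is the more open one. The carbon-carbon contact should therefore be the tighter of the two at the saddle point. The nitrogen-carbon contact was expected to stay clearly longer, since the forecaster pictured it closing at the substituted carbon of the alkene.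

As to the look of the transition state, the forecaster reasoned that the ring formation should release a moderate amount of energy. Both forming bonds were expected to stand beyond their final lengths, with the alkene carbons only slightly pyramidalised, so the forecaster judged the transition state to be early.

Now to the calculation. The path has a single stage, and at its saddle point the reacting atoms C2, N4, N5, C7 and C6 form a ring of five atoms. The optimised saddle point has C2-C6 at 2.22 Å at the transition state, and the same bond ends as C2-C6 at 1.54 Å at the product end of the path. On this distance, the blind forecast of 2.22 Å for C2-C6 at the transition state is exactly the calculated value and counts as a hit. The other new bond appears as N5-C7 at 2.27 Å, on its way to N5-C7 at 1.49 Å at the product end of the path. The blind forecast of 2.50 Å for N5-C7 at the transition state is 0.23 Å longer than the calculated value.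

How far has the bonding changed at that point? For what comes next, the charges are IAO charges and the bond orders are of Wiberg's kind, in the IAO basis, at B3LYP-D3(BJ)/def2-SVP. The two new contacts show a bond order of 0.35 for C2-C6 at the transition state and a bond order of 0.30 for N5-C7. Within the partners the calculation finds a bond order of 1.24 for C2-N4, a bond order of 1.58 for C6-C7 and a bond order of 2.27 for N5-N4. Expressed as progress, C2-C6 stands at 36% of its change in bond order, and N5-C7 stands at 30% of its change in bond order. On average the two forming bonds stand at 33% of their change in bond order. Regarding the position of the saddle point along the path, the blind forecast that the transition state would be early holds: the transition state is early.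

The charges can be read atom by atom. The dipole carbon goes from C2 with a charge of -0.22 e at the reactant end of the path to C2 with a charge of -0.11 e at the transition state. The terminal nitrogen is N5 with a charge of -0.13 e at the reactant end of the path and then N5 with a charge of -0.10 e at the transition state. For the fragments as wholes, partner A has given up 0.07 e of charge at the transition state, and partner B has taken up 0.07 e of charge at the transition state.

What remains is the energy. As a convention, the level is M06-2X/def2-TZVP//B3LYP-D3(BJ)/def2-SVP in the gas phase and the energies are given in electronic energy, unless something else is named; a barrier is counted from the complex of the two partners. The ring closure comes with a reaction energy of -29.3 kcal/mol in electronic energy between the minima at the two ends of the path at M06-2X/def2-TZVP//B3LYP-D3(BJ)/def2-SVP in the gas phase. The climb to the saddle point is a barrier in electronic energy above the complex of the two partners at M06-2X/def2-TZVP//B3LYP-D3(BJ)/def2-SVP in the gas phase that comes to 20.7 kcal/mol. For this height, the blind forecast of 12.0 kcal/mol for the barrier in electronic energy above the complex of the two partners at M06-2X/def2-TZVP//B3LYP-D3(BJ)/def2-SVP in the gas phase lies 8.7 kcal/mol under the calculated value.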